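How do the two molecules in `CC(=O)[N-:3]/[N+:2](C)=[N:9]/C.c1cncc([C:5]#[CH:8])c1>>CC(=O)[N:3]1[N:2](C)[N:9](C)[C:5](c2cccnc2)=[CH:8]1` become one ring, and how high is the barrier for that?

Start with the bonds that have to change. Two bonds form, N9-C5 and N3-C8, and each of them joins one molecule to the other. No bond breaks outright. N9-N2 drops to a single bond, and C5-C8 drops to a double bond, in the same step. N2-N3 is drawn as a single bond on both sides.

Now look at what those atoms carry. In `C/[N:9]=[N+:2](\C)[N-:3]C(C)=O` three nitrogens stand in a chain, with N2 between N3 and N9. N3 bears the acetyl group and a formal negative charge. N2 bears a methyl group and a formal positive charge, and N9 bears the other methyl group. The double bond of the chain lies between N2 and N9. So the two ends of the chain, N3 and N9, are the atoms that take up the new bonds.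

In `[CH:8]#[C:5]c1cccnc1` the atoms C5 and C8 are the two carbons of the triple bond. C5 bears the pyridine ring, and C8 bears a hydrogen. As drawn, N9 attaches to C5, the carbon with the ring, and N3 attaches to C8, the carbon with the hydrogen.

Follow those two new links round and the chain closes on itself: `CC(=O)[N:3]1[CH:8]=[C:5](c2cccnc2)[N:9](C)[N:2]1C` holds a five-membered ring of N3, N2, N9, C5 and C8. Three nitrogens lie side by side in it, and C5 and C8 are joined by a double bond. Each group stays on its atom: the acetyl group on N3, a methyl group on each of N2 and N9, the pyridine ring on C5, the hydrogen on C8. The product as drawn has no formal charges.

At the saddle point the reacting atoms form a ring of five atoms.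

Energies are electronic, at B3LYP-D3(BJ)/def2-SVP; the barrier is counted from the complex of the two partners; each number in a solvent rests on single points at the gas-phase geometries and is set against the gas phase; 0.5 kcal/mol or less counts as about the same.

For this step the calculation comes to a barrier of 16.6 kcal/mol in the gas phase.

Acetonitrile raises the barrier by 0.2 kcal/mol in the conductor-like model and lowers it by 0.4 kcal/mol in SMD: both count as about the same as in the gas phase.

Toluene raises the barrier by 0.1 kcal/mol in the conductor-like model and lowers it by 1.1 kcal/mol in SMD: the first counts as about the same as in the gas phase.

Between the two solvents in the conductor-like model the barrier differs by 0.1 kcal/mol, which counts as about the same.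

By charge is meant the IAO charge.

The labelled atoms are the three chain nitrogens N3, N2 and N9 and the two triple-bond carbons C5 and C8; at them N9-C5 and N3-C8 form, N9-N2 drops to a single bond and C5-C8 drops to a double bond.

The labelled atoms bear 0.24 e less charge, whatever its sign, at the transition state than at the reactant end of the path.

Of every 100 steps computed alike whose labelled atoms bear over 0.10 e less charge, signs aside, at the transition state, acetonitrile in the conductor-like model lowers the barrier in 31, leaves it about the same in 35 and raises it in 34: this step is one of the 35 with about the same barrier; in SMD acetonitrile leaves this step's barrier about the same.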